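What happens to the atoms in this step, and how much does its barrier depend on the kind of calculation?

Take the step as drawn: `[H]/[N:9]=[C:2](/N)N(C)C[CH:8]([NH2:7])[CH3:6]>>[H]/[N:7]=[CH:8]/CN(C)[C:2](N)([NH2:9])[CH3:6]`. What is called its class here: steps of two public data sets, computed anew, whose bonds form, break and change in order between the same elements and in the same pattern as this one's.

Look at the reactant. C2 is the carbon of a guanidine: it carries N9 by a double bond, an amino group by a single bond, and a tertiary nitrogen that bears a methyl group. N9 has one hydrogen. The tertiary nitrogen is joined through a methylene group to C8, and C8 bears one hydrogen, the methyl carbon C6 and the primary amine nitrogen N7. N7 has two hydrogens, and one of them is H7. Both molecules are neutral as drawn.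

Two bonds form and two break, and the atoms that travel are a methyl group and a hydrogen. The methyl carbon C6 passes from C8 to C2: C8-C6 breaks and C6-C2 forms. H7 passes from N7 to N9: N7-H7 breaks and N9-H7 forms. C8-N7 rises to a double bond, and C2-N9 drops to a single bond. At the saddle point the reacting atoms form a ring of six atoms: C2, N9, H7, N7, C8 and C6. The amino group on C2, the tertiary nitrogen with its methyl group, and the methylene group change none of their bonds.

In the product, `[H]/[N:7]=[CH:8]/CN(C)[C:2]([CH3:6])(N)[NH2:9]`, C2 carries the methyl group and two amino groups along with the tertiary nitrogen, and C8 is the carbon of an imine whose nitrogen N7 bears one hydrogen.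

Gas phase, electronic energies, barriers from the minimum at the reactant end of the path; the geometries come from B3LYP-D3(BJ)/def2-SVP. 86.7 kcal/mol at M06-2X/def2-TZVP, 85.9 kcal/mol at ωB97M-V/def2-TZVP: this step's barrier moves by -0.8 kcal/mol between the two. Eight of ten of the 42 steps of its class computed alike show a move between -0.6 kcal/mol and +1.6 kcal/mol, with a median of +0.7 kcal/mol: this step lies under the lower end of that span. What to allow for on a next step of this class computed alike: 1.3 kcal/mol around the barrier at M06-2X/def2-TZVP with the class's median added, as in eight of ten or more of these steps. For this step the sum did not come within the allowance: 87.4 kcal/mol, 1.5 kcal/mol from its barrier at ωB97M-V/def2-TZVP; taken as it is, the barrier at M06-2X/def2-TZVP misses that at ωB97M-V/def2-TZVP by 0.8 kcal/mol; this step is itself among the 42 steps counted.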